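`Clc1cccc(-c2cc[n:1]cc2)c1.C[C:3](=[O:7])[O:8][OH:6]`

Look at the left side of this step with me, at the atoms that react: N1 is a ring nitrogen flanked by two ring carbons and carrying no substituent, while O6 carries H6 and is bonded to O8, and O8 is bonded to the carbonyl carbon C3, which has O7 as its carbonyl oxygen and a methyl group as its other neighbour: `Clc1cccc(-c2cc[n:1]cc2)c1.C[C:3](=[O:7])[O:8][OH:6]>>Clc1cccc(-c2cc[n+:1]([O-:6])cc2)c1.C[C:3]([OH:7])=[O:8]`.

The step drawn here, read from left to right, is an oxidation of a pyridine at nitrogen to its N-oxide by a peracid.

What are the molecules? On the left, `Clc1cccc(-c2cc[n:1]cc2)c1` is a pyridine with a phenyl ring on the ring carbon opposite N1, and that phenyl ring bears a chlorine meta to the bond between the two rings. Its partner `CC(=O)OO` is peracetic acid. On the right you find `[O-][n+]1ccc(-c2cccc(Cl)c2)cc1`, the oxide of that pyridine, and `CC(=O)O`, acetic acid.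

Which bonds are new, and which are gone? O6 passes from O8 to N1, so N1-O6 forms and O6-O8 breaks. H6 passes from O6 to O7, so H6-O7 forms and O6-H6 breaks. And the formal charges? In the product as drawn, N1 carries a plus charge and O6 a minus charge; neither atom carries a formal charge on the left. What happens at C3? O8-C3 rises to a double bond, and C3-O7 drops to a single bond.

All energies are electronic energies in the gas phase; both levels are run on one set of geometries, from B3LYP-D3(BJ)/def2-SVP; reaction energies are differences between the separate, relaxed molecules of the two sides. For this step the calculation gives a reaction energy of -26.2 kcal/mol at B3LYP-D3(BJ)/def2-SVP and of -21.4 kcal/mol at ωB97M-V/def2-TZVP, a shift of +4.8 kcal/mol. In this class, with 58 steps counted, the shift has its median at +4.1 kcal/mol; +3.8 kcal/mol to +5.0 kcal/mol holds eight of ten; this step, one of those counted, lies inside that span. For a further step of this class, add 4.1 kcal/mol to the value at B3LYP-D3(BJ)/def2-SVP, and the result estimates its reaction energy at ωB97M-V/def2-TZVP, with a margin of 0.9 kcal/mol, as far as that span reaches from the median; such a margin covers the move from one level to the other and says nothing of the error left at the second. This step by the rule: -26.2 kcal/mol plus 4.1 kcal/mol comes to -22.1 kcal/mol; the calculation at ωB97M-V/def2-TZVP has -21.4 kcal/mol, 0.7 kcal/mol away, inside the margin.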